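You asked: when one saddle point can be quoted as several different numbers, what does "the barrier" of this step mean? Let us begin with the drawing: `O=[c:5]1[o:3][c:2](-c2ccc(-c3cccnc3)cc2)[n:6][s:4]1>>O=[C:5]=[O:3].c1cncc(-c2ccc([C:2]#[N+:6][S-:4])cc2)c1`. The five-membered ring runs C2, O3, C5, S4, N6. C5 carries the carbonyl oxygen and sits between O3 and S4. C2 sits between O3 and N6 and carries a phenyl ring, which in turn carries a pyridyl ring. As drawn, C2-O3 and S4-C5 break.

As drawn, from left to right, this step is a loss of carbon dioxide from a 1,3,4-oxathiazol-2-one to a nitrile sulfide.

From the structures alone, the forecaster expected a well-stabilized ring. It reasoned that an electron-poor C5 would ease the break at S4-C5. It thought that the strong triple bond toward N6 would repay the break at C2-O3. The forecaster reasoned that carbon dioxide would only partly pay for the lost ring and the reactive dipole. It concluded that the step should stay uphill in electronic energy.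

Before any height, here is the convention: barriers are counted from the reactant at its lowest located minimum; unless something else is named they are given in electronic energy, in the gas phase, at ωB97M-V/def2-TZVP//B3LYP-D3(BJ)/def2-SVP. The calculation finds a 41.5 kcal/mol barrier in electronic energy above the reactant at its lowest located minimum at ωB97M-V/def2-TZVP//B3LYP-D3(BJ)/def2-SVP in the gas phase. On the height of the saddle point, the blind forecast of 33.0 kcal/mol for the barrier in electronic energy above the reactant at its lowest located minimum at ωB97M-V/def2-TZVP//B3LYP-D3(BJ)/def2-SVP in the gas phase lies 8.5 kcal/mol under the calculated value.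

Now let us change the kind of energy, one step at a time. With zero-point energy included, the saddle point carries a 39.5 kcal/mol barrier in electronic energy with zero-point energy above the reactant at its lowest located minimum at ωB97M-V/def2-TZVP//B3LYP-D3(BJ)/def2-SVP in the gas phase. Enthalpy comes next, with a 40.0 kcal/mol barrier in enthalpy above the reactant at its lowest located minimum at ωB97M-V/def2-TZVP//B3LYP-D3(BJ)/def2-SVP in the gas phase. Free energy then brings a 38.1 kcal/mol barrier in free energy (harmonic, 1 atm) above the reactant at its lowest located minimum at ωB97M-V/def2-TZVP//B3LYP-D3(BJ)/def2-SVP in the gas phase. The treatment of low modes gives a 38.6 kcal/mol barrier in free energy (low modes after Grimme, 1 atm) above the reactant at its lowest located minimum at ωB97M-V/def2-TZVP//B3LYP-D3(BJ)/def2-SVP in the gas phase.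

The standard state of a free energy for dissolved species is a fixed molar concentration of each species. On that footing, the harmonic treatment gives a 38.1 kcal/mol barrier in free energy (harmonic, 1 M) above the reactant at its lowest located minimum at ωB97M-V/def2-TZVP//B3LYP-D3(BJ)/def2-SVP in the gas phase. The low-mode treatment gives a 38.6 kcal/mol barrier in free energy (low modes after Grimme, 1 M) above the reactant at its lowest located minimum at ωB97M-V/def2-TZVP//B3LYP-D3(BJ)/def2-SVP in the gas phase.

Next, keep the geometries and vary the level of theory. The barrier in electronic energy above the reactant at its lowest located minimum in the gas phase, always with the saddle point and the minima on both sides as optimised at B3LYP-D3(BJ)/def2-SVP, comes to 33.9 kcal/mol at B3LYP-D3(BJ)/def2-SVP, 34.4 kcal/mol at B3LYP/6-31G(d), 40.9 kcal/mol at ωB97X-D/def2-TZVP and 41.5 kcal/mol at ωB97M-V/def2-TZVP. Two comparisons with the level of the geometries remain. Going from B3LYP-D3(BJ)/def2-SVP to B3LYP/6-31G(d)//B3LYP-D3(BJ)/def2-SVP, in electronic energy in the gas phase, moves the barrier, counted from the reactant at its lowest located minimum, by 0.6 kcal/mol, which counts as about the same. Going from B3LYP-D3(BJ)/def2-SVP to ωB97X-D/def2-TZVP//B3LYP-D3(BJ)/def2-SVP, in electronic energy in the gas phase, raises the barrier, counted from the reactant at its lowest located minimum, by 7.0 kcal/mol.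

Finally, let us see where the step leads. The path ends with a reaction energy in electronic energy between the minima at the two ends of the path at B3LYP-D3(BJ)/def2-SVP in the gas phase that comes to 8.5 kcal/mol. The calculation also has a reaction energy in electronic energy between the minima at the two ends of the path at ωB97M-V/def2-TZVP//B3LYP-D3(BJ)/def2-SVP in the gas phase that comes to 17.5 kcal/mol. The step ends with a reaction energy in electronic energy between the separate, relaxed molecules of the two sides at ωB97M-V/def2-TZVP//B3LYP-D3(BJ)/def2-SVP in the gas phase that comes to 22.0 kcal/mol. The blind forecast of 8.0 kcal/mol for the reaction energy in electronic energy between the separate, relaxed molecules of the two sides at ωB97M-V/def2-TZVP//B3LYP-D3(BJ)/def2-SVP in the gas phase lies 14.0 kcal/mol under the calculated value.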